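What happens, bond by bond, when this five-membered ring comes apart?

Start with what is drawn: `O=[c:9]1[o:7][c:6](-c2ccccc2F)[n:1][s:8]1>>O=[C:9]=[O:7].Fc1ccccc1[C:6]#[N+:1][S-:8]`. The ring on the left has five members. C9 carries the carbonyl oxygen and stands between O7 and S8. C6 carries the aryl group and stands between O7 and N1. That aryl group is a phenyl ring with a fluorine ortho to the carbon bonded to C6. As drawn, from left to right, this step is a loss of carbon dioxide from a 1,3,4-oxathiazol-2-one to a nitrile sulfide. Two bonds break, C6-O7 and S8-C9. On the right of the arrow, C9 and O7 stand in carbon dioxide, and C6, N1 and S8 form the chain of the nitrile sulfide. One convention before we go on: bond orders are Wiberg bond orders in the IAO basis.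

Now think ahead from the structures, as a forecaster did with no numbers at hand. The forecaster reasoned that the ring would open in one continuous motion through a single transition state. The forecaster thought S8-C9 would change before C6-O7 because that bond to the carbonyl carbon should be long and comparatively weak. It reasoned that soft, polarizable sulfur could tolerate the growing negative charge. It argued that C6-O7 would hold on longer because a carbon-oxygen single bond should be stronger. The forecaster expected a central transition state because two sigma bonds would be traded for pi bonds in what it mistook for two stable fragments; carbon dioxide is stable, but the nitrile sulfide is reactive and short-lived. The forecaster reasoned that the bonds of the closed ring were strong, and it expected a barrier to match.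

Now we walk the path. What follows is electronic energy at B3LYP-D3(BJ)/def2-SVP in the gas phase wherever nothing else is named, with each barrier counted from the minimum at the reactant end of the path.

Take the bonds C6-O7 and S8-C9 on the climb. 25% into the stretch of the path in which the bonds change, the electronic energy at B3LYP-D3(BJ)/def2-SVP in the gas phase stands at 24.7 kcal/mol above the minimum at the reactant end of the path; C6-O7 is 1.78 Å long (bond order 0.62), S8-C9 is 2.00 Å long (0.78).

Where does the transition state lie? The transition state lies at 47% of the stretch of the path in which the bonds change. The blind forecast that the transition state would be central does not hold: the two breaking bonds have made 61% of their change in bond order at the transition state, on average: by that measure (under 40% early, over 60% late) it is late; where it lies on the way, in per cent of the stretch, is another measure.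

Do C6-O7 and S8-C9 change together or one after the other? The blind forecast that S8-C9 would change before C6-O7 along the path does not hold: along the path S8-C9 lags behind C6-O7. C6-O7 reaches half of its change at 32% of the stretch of the path in which the bonds change; S8-C9 reaches half of its change at 48% of that stretch.

How high is the climb? The calculation finds a barrier of 39.8 kcal/mol in electronic energy above the minimum at the reactant end of the path at ωB97M-V/def2-TZVP//B3LYP-D3(BJ)/def2-SVP in the gas phase. Beside it stands a barrier of 32.2 kcal/mol in electronic energy above the minimum at the reactant end of the path at B3LYP-D3(BJ)/def2-SVP in the gas phase. The blind forecast of 34.0 kcal/mol for the barrier in electronic energy above the minimum at the reactant end of the path at B3LYP-D3(BJ)/def2-SVP in the gas phase came out 1.8 kcal/mol too high, which counts as a hit.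

Now the shape of the whole path. The blind forecast that the path would run in one stage holds: the path runs in one stage.

Turn back to C6-O7 and S8-C9 on the descent. 98% into the stretch of the path in which the bonds change, the electronic energy at B3LYP-D3(BJ)/def2-SVP in the gas phase stands at 17.2 kcal/mol above the minimum at the reactant end of the path; C6-O7 is 2.49 Å long (bond order 0.02), S8-C9 is 2.71 Å long (0.11). The point at 98% of that stretch is not the path's end: its energy stands 11.2 kcal/mol above the minimum at the product end of the path. For the whole step, the calculation gives a reaction energy of 6.0 kcal/mol in electronic energy between the minima at the two ends of the path at B3LYP-D3(BJ)/def2-SVP in the gas phase. With the geometries unchanged, a better level, ωB97M-V/def2-TZVP, gives this step a reaction energy of +15.3 kcal/mol.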